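Faced with `c1(C(C)C)ccc(/[CH:2]=[CH:9]/C(=O)Oc2c(C(C)C)cc(C)cc2)cc1.[CH:6]1=[CH:7]C[CH:3]=[CH:8]1>>Cc1cc(C(C)C)c(cc1)OC(=O)[C@@H:9]1[C@H:2]([C@@H:3]2[CH:8]=[CH:6][C@H:7]1C2)c1ccc(C(C)C)cc1`, the forecaster judged the alkene only moderately activated. The forecaster was shown the structures, the changing bonds, the method and what was asked, but no number. It reasoned that the ester group would lower the acceptor orbital of the alkene. It thought that the aryl ring on C2 would work against this effect. Conjugation of that ring with the alkene should be partly lost at the saddle point, and its isopropyl group should donate weakly. The forecaster concluded that such a disubstituted alkene should be clearly slower than a simple acrylate. It argued that dispersion attraction between the flat partners would add to the climb. The forecaster inferred a single figure for the barrier from these arguments.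

For the forming bonds, the forecaster reasoned that an acrylate alone would favour bonding at its beta carbon. That bias should be weakened here. Bond formation at C9 should place radical or cationic character on C2, where the aryl ring could stabilise it. The ester group was thought to pull the opposite way, so the forecaster judged that the two effects would nearly cancel. It expected C9-C7 to be slightly shorter than C2-C3 at the saddle point. The forecaster assumed that the aryl group of the ester would matter little to either length.

The drawing shows a Diels-Alder reaction. The substrate carries the ester group on C9 and the aryl ring with its isopropyl group on C2. In the product C2-C3 and C9-C7 are new bonds, C9-C2 becomes a single bond, and C8-C6 turns into a double bond. C3-C8 and C6-C7 each drop to a single bond. The methylene carbon of the cyclopentadiene links C3 and C7 in the product as a one-carbon bridge.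

The neural network potential OrbMol v2 gave both geometries and energies. The potential stands in for ωB97M-V with def2-TZVPD. Energies and geometries both include a correction from a small network trained on like steps at the potential's target DFT level. For this step, values are gas-phase electronic energy, counted from the two partners' complex. The climb comes out as a 19.3 kcal/mol barrier. The blind guess of 23.0 kcal/mol for the barrier lay 3.7 kcal/mol too high. The energy balance of the step is a -18.7 kcal/mol reaction energy, between the minima at either end. A single conformer and arrangement of the partners was followed, and a lower one is not ruled out.

GFN2-xTB yielded charges and Wiberg bond orders. The two bonds drawn as new carry a bond order of 0.37 for C2-C3 at the saddle and a bond order of 0.30 for C9-C7. The alkene bond of the substrate carries a bond order of 1.41 for C9-C2. The diene bonds of the cyclopentadiene carry a bond order of 1.43 for C3-C8, a bond order of 1.41 for C8-C6 and a bond order of 1.46 for C6-C7. The substrate has taken up electron density at the saddle point, while the cyclopentadiene has given up electron density at the transition state.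

The new bonds of the product appear as C2-C3 measuring 1.57 Å at the product end and C9-C7 measuring 1.57 Å at the end of the path. Against those values stands C2-C3 measuring 2.12 Å at the saddle point. The forecast of 2.26 Å for C2-C3 came out 0.14 Å too long. The other new bond shows C9-C7 of length 2.25 Å in the transition structure. The forecast of 2.18 Å for C9-C7 came out 0.07 Å too short. The carbonyl group on the alkene lies under the diene (endo), and the other approach is not told here.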